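Look at the two molecules on the board. In `N#C[C:7]#[N+:2][O-:5]` you have a nitrile oxide: C7 carries a cyano group, N2 sits between C7 and O5, and O5 is the terminal oxygen with its formal negative charge. In `O=C[C:3](F)=[CH2:8]` you have an alkene whose two ends look nothing alike: C3 carries a fluorine and an aldehyde group, and C8 is a bare methylene end.

What can these two do? Each end of the nitrile oxide has to find one end of the alkene, and there are two ways to pair them. On the path we call substituted carbon at oxygen, C7-C8 forms and O5-C3 forms, which gives `N#C[C:7]1=[N:2][O:5][C@:3](F)(C=O)[CH2:8]1`. On the path we call substituted carbon at carbon, C7-C3 forms and O5-C8 forms, which gives `N#C[C:7]1=[N:2][O:5][CH2:8][C@:3]1(F)C=O`. Either way two bonds form and a five-membered ring closes. In both, the C3-C8 double bond drops to a single bond and the C7-N2 triple bond drops to a double bond. Follow the fluorine and the aldehyde group: on one product they share the ring carbon bonded to O5, on the other the ring carbon bonded to C7, which also keeps its cyano group.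

Which pairing would you bet on from the structures alone? The forecaster reasoned that C7 was the electrophilic end of the nitrile oxide and that O5 was the nucleophilic one. It expected the cyano group to sharpen the electrophilic character of C7. The forecaster judged that C8 was the open end of the alkene and that C3 was depleted of electrons by its aldehyde group and its fluorine. The forecaster mistook C3 for the alkene's electrophilic end, which in an enal is the β carbon, here C8, and thought that joining C7 to C8 and O5 to C3 would be the natural pairing for charge and would keep the aldehyde group and the fluorine beside the small oxygen. On that mistaken premise, the other pairing would bring two electrophilic centres together at C7 and C3. The forecaster expected that the substituted carbon at oxygen path would have the lower barrier, and it guessed a definite gap between the two.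

Unless something else is named, an energy here is an electronic energy at ωB97M-V/def2-TZVP on geometries from B3LYP-D3(BJ)/def2-SVP in the gas phase, and a barrier is counted from the separated molecules. The blind forecast that the substituted carbon at oxygen path would have the lower barrier holds: the barrier in electronic energy above the separated molecules at ωB97M-V/def2-TZVP//B3LYP-D3(BJ)/def2-SVP in the gas phase on the substituted carbon at carbon path, 16.1 kcal/mol, is higher than that on the substituted carbon at oxygen path, 11.6 kcal/mol. On the size of the separation, the blind forecast of 3.0 kcal/mol for the gap by which the substituted carbon at oxygen path would lie below the other, both barriers taken in electronic energy above the separated molecules at ωB97M-V/def2-TZVP//B3LYP-D3(BJ)/def2-SVP in the gas phase, came out 1.5 kcal/mol too small, which counts as a hit.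

Where do the two paths stand now? For the fork as a whole, the substituted carbon at oxygen path is favoured over the substituted carbon at carbon path, of the paths computed. Between the two paths, the barrier in electronic energy above the separated molecules at ωB97M-V/def2-TZVP//B3LYP-D3(BJ)/def2-SVP in the gas phase of the substituted carbon at oxygen path lies 4.5 kcal/mol below that of the substituted carbon at carbon path.

What do you find when you look inside each transition state? In both, the reacting atoms form a ring of five atoms, and the aldehyde's carbonyl group is s-cis to the reacting C3-C8 double bond. The bond orders are of Wiberg's kind, in the IAO basis and the charges are IAO charges, at B3LYP-D3(BJ)/def2-SVP. Where do they stand on the way to the products? The transition state is early in both paths.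

Take the substituted carbon at oxygen path: C7-C8 has made 30% of its change in bond order at the transition state of the substituted carbon at oxygen path, and O5-C3 has made 15% of its change in bond order. At the transition state of the substituted carbon at oxygen path, C7-C8 is further along than O5-C3. Turn to the substituted carbon at carbon path: C7-C3 has made 28% of its change in bond order at the transition state of the substituted carbon at carbon path, and O5-C8 has made 30% of its change in bond order. O5-C8 and C7-C3 are about equally far along at the transition state of the substituted carbon at carbon path.

Now the charges, atom by atom. The charge on C7 at the transition state of the substituted carbon at carbon path, -0.01 e, and that at the transition state of the substituted carbon at oxygen path, 0.00 e, are about the same. Around the ring you then meet O5 with a charge of -0.25 e at the transition state of the substituted carbon at oxygen path, C3 with a charge of 0.27 e and C8 with a charge of -0.31 e. Across the fork you meet O5 with a charge of -0.23 e at the transition state of the substituted carbon at carbon path, C3 with a charge of 0.22 e and C8 with a charge of -0.24 e.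

What about the products themselves? The reaction energy in electronic energy between the separate, relaxed molecules of the two sides at ωB97M-V/def2-TZVP//B3LYP-D3(BJ)/def2-SVP in the gas phase on the substituted carbon at oxygen path, -55.4 kcal/mol, is lower than that on the substituted carbon at carbon path, -46.1 kcal/mol. One last pair of barriers remains to be set side by side. The barrier in electronic energy above the separated molecules at B3LYP-D3(BJ)/def2-SVP in the gas phase on the substituted carbon at carbon path, 13.3 kcal/mol, is higher than that on the substituted carbon at oxygen path, 7.8 kcal/mol.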